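`CC(=O)[N-:1]/[N+:7](C)=[N:3]/C(F)F.FC(F)[C:5]#[CH:6]`

An acetyl group sits on N1, a methyl group on N7, a difluoromethyl group on N3 and a second difluoromethyl group on C5 in the reaction as drawn: `CC(=O)[N-:1]/[N+:7](C)=[N:3]/C(F)F.FC(F)[C:5]#[CH:6]>>CC(=O)[N:1]1[N:7](C)[N:3](C(F)F)[C:5](C(F)F)=[CH:6]1`. The step drawn here, read from left to right, is a 1,3-dipolar cycloaddition of an azimine to an alkyne. The azimine is an open chain of three nitrogens in the order N1, N7, N3, with N1 and N3 as its two ends. It carries a formal negative charge on N1 and a formal positive charge on N7, and a double bond is drawn between N7 and N3. The alkyne has three carbons: C5 and C6 are joined by the triple bond, C6 is the terminal carbon and bears one hydrogen, and C5 links the triple bond to its difluoromethyl group. The product is one molecule with no formal charges, a five-membered ring made of N1, N7, N3, C5 and C6. Two bonds are new on the product side: N3-C5 joins the two atoms that carry difluoromethyl groups, and N1-C6 joins the acetyl-bearing nitrogen to the carbon that bears hydrogen. No atom leaves either molecule, and no bond is drawn as broken. N3-N7 drops to a single bond, and N7 is a neutral nitrogen with three single bonds, to N1, to N3 and to its methyl group. C5-C6 is a double bond on the product side, the one double bond inside the ring. Each reaction energy is taken between the separate, relaxed molecules of the two sides; electronic energies in the gas phase are used throughout; both levels are run on one set of geometries, from B3LYP-D3(BJ)/def2-SVP. From B3LYP-D3(BJ)/def2-SVP to B3LYP-D3(BJ)/def2-TZVP this step's reaction energy goes from -74.9 kcal/mol to -64.2 kcal/mol: a shift of +10.7 kcal/mol. Within the class, over 413 counted steps, the median shift is +9.5 kcal/mol, with eight of ten between +7.8 kcal/mol and +11.4 kcal/mol; this step is among those counted and lies inside that span. As to a further step of the class, the reaction energy at B3LYP-D3(BJ)/def2-TZVP is estimated as the one at B3LYP-D3(BJ)/def2-SVP plus 9.5 kcal/mol; the margin is 1.9 kcal/mol (how far the span above reaches from its median); it is the shift's spread that the margin measures: how near either level comes to the true value is another matter. Applied to this step, the rule turns -74.9 kcal/mol into -65.4 kcal/mol (plus 9.5 kcal/mol); at B3LYP-D3(BJ)/def2-TZVP the calculation gives -64.2 kcal/mol, a gap of 1.2 kcal/mol, inside the margin.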